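`C=C/[CH:6]=[CH:1]\[CH:2]=[CH:3]/[CH2:8]Cc1ccccc1>>C=C[CH2:6]/[CH:1]=[CH:2]\[CH:3]=[CH:8]\Cc1ccccc1`

`C=C/[CH:6]=[CH:1]\[CH:2]=[CH:3]/[CH2:8]c1ccc(F)cc1>>C=C[CH2:6]/[CH:1]=[CH:2]\[CH:3]=[CH:8]\c1ccc(F)cc1`

The two reactions drawn here belong to one class: read from left to right, each is a [1,5]-sigmatropic hydrogen shift.

The two structures differ at a single position: C8, the atom that gives up its bond to H8, carries a benzyl group in the benzyl member and a 4-fluorophenyl group in the 4-fluorophenyl member. In the benzyl member a methylene carbon stands between C8 and the phenyl ring; in the 4-fluorophenyl member a ring carbon is bonded to C8 directly, and the fluorine sits on the ring carbon opposite. The rest of the two reactants is the same open-chain triene of seven chain carbons: a vinyl group stands on C6, C6 is double-bonded to C1, C1 is joined to C2, C2 is double-bonded to C3, and C3 is joined to the saturated C8, which bears two hydrogens, one of them H8. In both reactions H8-C8 breaks and H8-C6 forms. In the same step C8-C3 and C2-C1 each rise to a double bond, while C3-C2 and C1-C6 each drop to a single bond. In the products C6 is a methylene carbon linking the vinyl group to C1, and C1-C2 and C3-C8 are the two double bonds of a diene, with C8 bearing one hydrogen and the varied group.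

The zero of both barriers is the reactant at its lowest located minimum; at 1.0 kcal/mol or less a gap counts as too close to call; the kind of energy and the level stay the same throughout: electronic energy, at B3LYP-D3(BJ)/def2-SVP; the geometries come from the gas phase for both media.

For the benzyl member the barrier in the gas phase is 41.3 kcal/mol, for the 4-fluorophenyl member it is 35.9 kcal/mol; the 4-fluorophenyl member's is the lower by 5.4 kcal/mol.

In a conductor-like polarizable continuum model of toluene the calculation gives 41.6 kcal/mol for the benzyl member and 36.4 kcal/mol for the 4-fluorophenyl member, a gap of 5.2 kcal/mol with the 4-fluorophenyl member as the lower.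

From the gas phase to the conductor-like model of toluene the benzyl member's barrier moves by +0.3 kcal/mol and the 4-fluorophenyl member's by +0.5 kcal/mol; the gap, the 4-fluorophenyl member's barrier less the benzyl member's, goes from -5.4 kcal/mol to -5.2 kcal/mol: a move of 0.2 kcal/mol.

Taking the counted pairs of the class together, 155 pairs of 114 reactions, the sizes of the moves have these medians: 0.2 kcal/mol for a barrier, 0.1 kcal/mol for a gap; for eight of ten gaps the move is 0.3 kcal/mol or less; the order that is called in the gas phase, in 61 pairs, stands in the conductor-like model of toluene in 59, is turned round in none and is too close to call in 2; this pair is one of those counted.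

When a further pair of the class is taken up, what the gap is in the gas phase serves as the estimate in the conductor-like model of toluene, and eight of ten stay within 0.3 kcal/mol of that; a single barrier is another matter: its median move, 0.2 kcal/mol, is at least twice the gap's, 0.1 kcal/mol; what is counted is what the change of medium does to a pair's gap, not the error of the continuum model.

For this pair the gap's move is 0.2 kcal/mol: within the 0.3 kcal/mol that covers eight cases of ten; the pair's order holds: the 4-fluorophenyl member has the lower barrier in the gas phase and in the conductor-like model of toluene.

How often such an estimate holds was counted on some computed cases of the class; for further cases it may hold less often.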